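`C/[N:3]=[CH:4]/C.N/[CH:7]=[CH:6]\O`

The imine carries a methyl group on N3 and a methyl group on C4, and C4 also bears one hydrogen. In the alkene an amino group sits on C7 and a hydroxyl group sits on C6, and each of these two carbons bears one hydrogen. The reaction as drawn is `C/[N:3]=[CH:4]/C.N/[CH:7]=[CH:6]\O>>C[N:3]1[C@@H:7](N)[C@@H:6](O)[C@H:4]1C`. The two bonds that form are C4-C6 and N3-C7. C6-C7 drops to a single bond, and C4-N3 drops to a single bond. The product holds a ring of four atoms.

What would one expect from these structures? The forecaster reasoned that C6 would attack the imine carbon C4. It reasoned that positive charge would then gather on C7 beside the amino group and that negative charge would gather on N3. The forecaster concluded that N3 would then close onto C7. It expected C4-C6 to change before N3-C7. It thought the path would run in two stages, a carbon-carbon stage and a ring-closing stage. The forecaster judged that the carbon-carbon bond would need to be well on its way at the saddle, so the transition state would be central. The forecaster thought that the imine would be a modest electrophile and that separated charge would be costly, and it expected the barrier to come from these two costs.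

Two conventions come next. For the energies, barriers are counted from the complex of the two partners; unless something else is named they are given in electronic energy, in the gas phase, at B3LYP-D3(BJ)/def2-SVP. For the changing bonds, the bond orders are of Wiberg's kind, in the IAO basis.

Where do C4, C6, N3 and C7 stand near the start of the stretch? At 4% of the stretch of the path in which the bonds change the electronic energy at B3LYP-D3(BJ)/def2-SVP in the gas phase is 31.8 kcal/mol above the complex of the two partners, with C4-C6 at 2.25 Å (bond order 0.10), N3-C7 at 2.59 Å (0.02).

How high is the saddle point? The calculation gives a barrier in electronic energy above the complex of the two partners at B3LYP-D3(BJ)/def2-SVP in the gas phase that comes to 58.7 kcal/mol. Beside that barrier stands a barrier in electronic energy above the complex of the two partners at ωB97M-V/def2-TZVP//B3LYP-D3(BJ)/def2-SVP in the gas phase that comes to 58.7 kcal/mol. The blind forecast of 28.0 kcal/mol for the barrier in electronic energy above the complex of the two partners at B3LYP-D3(BJ)/def2-SVP in the gas phase lies 30.7 kcal/mol under the calculated value.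

Where does the transition state lie? The transition state lies at 32% of the stretch of the path in which the bonds change. The blind forecast that the transition state would be central does not hold: judged by how far the bond changes have come, the transition state is early.

Do the two new bonds change together or one after the other? At the transition state, N3-C7 is less advanced than C4-C6. Along the path, C4-C6 reaches half of its change at 30% of the stretch of the path in which the bonds change, and N3-C7 reaches half of its change at 49% of that stretch. The blind forecast that C4-C6 would change before N3-C7 along the path has the numbers leaning its way: they put C4-C6 ahead, though not by enough on every measure for a firm call. Now the shape of the path: the forecast that the path would run in two stages does not hold: along the path the bonds change in one stage.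

What do C4-C6 and N3-C7 show further along? At 77% of the stretch of the path in which the bonds change the electronic energy at B3LYP-D3(BJ)/def2-SVP in the gas phase is 20.6 kcal/mol above the complex of the two partners, with C4-C6 at 1.54 Å (bond order 0.97), N3-C7 at 1.90 Å (0.73). At 77% of that stretch the path is not yet at its end: the energy there lies 31.3 kcal/mol above the minimum at the product end of the path. The calculation finds a reaction energy in electronic energy between the minima at the two ends of the path at B3LYP-D3(BJ)/def2-SVP in the gas phase that comes to -10.7 kcal/mol.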